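Two bonds are in play in `CCC(C)(C)[S@H+:5][Si-:6](C)C>>CCC(C)(C)[S:5][SiH:6](C)C`: S5-H5 has to break and Si6-H5 has to form. As drawn, from left to right, this step is a shift of a hydrogen from sulfur to silicon in the Lewis adduct of a silylene with a single thiol molecule, the second half of the insertion into the S-H bond, computed in the gas phase. Read the drawing from the left: S5 carries a tertiary alkyl group, the hydrogen H5 and a positive formal charge, while Si6 carries two methyl groups and a negative formal charge, which gives it three neighbours. On the right both charges are gone. S5 now has two neighbours, and Si6 has four: its two methyl groups, S5 and the former H5. S5 and Si6 stay bonded on both sides of the arrow, so H5 moves between two atoms that are already joined.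

The saddle point and the minima on both sides were optimised at B3LYP-D3(BJ)/def2-SVP, and every other level that comes up is a single point on those structures. Anyone taking a barrier from a paper has a few plain questions here. How high is the barrier at the level of the geometry? What do the single points give for this saddle point? Where does the product lie against the reactant? And how far does each single point stand from the geometry's own level?

Here the level is B3LYP-D3(BJ)/def2-SVP in the gas phase, energies are told in electronic energy and a barrier is measured from the reactant at its lowest located minimum, save where something else is named. Taking H5 from S5 across to Si6 costs a barrier of 12.8 kcal/mol at B3LYP-D3(BJ)/def2-SVP in the gas phase, in electronic energy, above the reactant at its lowest located minimum. The first single point assigns the step a barrier of 13.0 kcal/mol at B3LYP/6-31G(d)//B3LYP-D3(BJ)/def2-SVP in the gas phase, in electronic energy, above the reactant at its lowest located minimum. The second assigns it a barrier of 14.0 kcal/mol at B3LYP-D3(BJ)/6-31G(d)//B3LYP-D3(BJ)/def2-SVP in the gas phase, in electronic energy, above the reactant at its lowest located minimum. With the third, the step carries a barrier of 15.4 kcal/mol at M06-2X/6-311+G(d,p)//B3LYP-D3(BJ)/def2-SVP in the gas phase, in electronic energy, above the reactant at its lowest located minimum.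

The right-hand side of the drawing has no formal charges left, and that brings up the energy of the whole step. At the level of the geometry, the step comes with a reaction energy of -50.9 kcal/mol at B3LYP-D3(BJ)/def2-SVP in the gas phase, in electronic energy, between the reactant and the product, each at its lowest located minimum. The first single point assigns it a reaction energy of -53.6 kcal/mol at B3LYP/6-31G(d)//B3LYP-D3(BJ)/def2-SVP in the gas phase, in electronic energy, between the reactant and the product, each at its lowest located minimum. The second assigns it a reaction energy of -52.9 kcal/mol at B3LYP-D3(BJ)/6-31G(d)//B3LYP-D3(BJ)/def2-SVP in the gas phase, in electronic energy, between the reactant and the product, each at its lowest located minimum. The third puts down a reaction energy of -51.4 kcal/mol at M06-2X/6-311+G(d,p)//B3LYP-D3(BJ)/def2-SVP in the gas phase, in electronic energy, between the reactant and the product, each at its lowest located minimum.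

Back to the barrier, and to the last question. For the first single point, in electronic energy in the gas phase, the change from B3LYP-D3(BJ)/def2-SVP to B3LYP/6-31G(d)//B3LYP-D3(BJ)/def2-SVP moves the barrier, counted from the reactant at its lowest located minimum, by 0.2 kcal/mol: the two values count as about the same. For the second, in electronic energy in the gas phase, the change from B3LYP-D3(BJ)/def2-SVP to B3LYP-D3(BJ)/6-31G(d)//B3LYP-D3(BJ)/def2-SVP raises the barrier, counted from the reactant at its lowest located minimum, by 1.2 kcal/mol. And for the third, in electronic energy in the gas phase, the change from B3LYP-D3(BJ)/def2-SVP to M06-2X/6-311+G(d,p)//B3LYP-D3(BJ)/def2-SVP raises the barrier, counted from the reactant at its lowest located minimum, by 2.6 kcal/mol.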